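What happens to the atoms in the step `C=[CH:9][N:3](O)[CH2:1][O:2]C>>O[N:3]=[CH2:1].C=[CH:9][O:2]C`, and how much of its barrier hangs on the kind of calculation?

Start with the groups around the reacting atoms of `C=[CH:9][N:3](O)[CH2:1][O:2]C`. N3 has three neighbours: a hydroxyl group, the inner vinyl carbon C9 and the methylene carbon C1. The molecule is therefore a hydroxylamine with a vinyl group and a methoxymethyl group on the same nitrogen. Besides N3, the methylene carbon C1 carries two hydrogens and the ether oxygen O2, and O2 carries a methyl group. The drawing shows one neutral, open-chain molecule, with no formal charge on any atom. C9 carries one hydrogen and a double bond to the end methylene carbon of the vinyl group. The steps of its class are taken from two public data sets and computed anew: those in which the same pattern of bonds between the same elements forms, breaks and changes in order.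

Now take the changes one at a time. The vinyl group passes from nitrogen to oxygen: N3-C9 breaks, and C9-O2 forms as the new bond. C1-O2 breaks as well, and this parts the methylene carbon from the ether oxygen. C1-N3 rises to a double bond. No hydrogen changes its partner, and the carbon-carbon double bond of the vinyl group is drawn alike on both sides. At the saddle point, the reacting atoms C9, N3, C1 and O2 form a ring of four atoms.

One molecule gives two. The first product is the oxime `[CH2:1]=[N:3]O`, whose new feature is the carbon-nitrogen double bond, with the hydroxyl group still on N3. The second is methyl vinyl ether, `C=[CH:9][O:2]C`, in which O2 now bears the vinyl group beside its methyl group.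

Barriers from the minimum at the reactant end of the path, in electronic energy, in the gas phase, on geometries optimised at B3LYP-D3(BJ)/def2-SVP. At B3LYP/def2-SVP this step's barrier is 79.4 kcal/mol, at B3LYP-D3(BJ)/def2-SVP 79.4 kcal/mol: a move by 0.0 kcal/mol. In its class, 143 steps computed alike, the same change comes to -0.3 kcal/mol in the median and to between -1.0 kcal/mol and +0.3 kcal/mol in eight of ten: this step lies inside that span. A small median move, -0.3 kcal/mol: what counts on a next step of this class computed alike is the allowance, 0.7 kcal/mol around the barrier at B3LYP/def2-SVP with the median added: it held in eight of ten or more of these steps. On this step itself 79.4 kcal/mol with the median added gives 79.1 kcal/mol, 0.3 kcal/mol from the 79.4 kcal/mol at B3LYP-D3(BJ)/def2-SVP: within that allowance; with nothing added the two barriers lie 0.0 kcal/mol apart; this step is one of the 143 steps counted.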